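`CCC[C:2](=[C:6]=[O:3])[C:10](C)=[O:1].C[CH:5]=[O:9]`

The drawing of the step places a propyl chain and an acetyl group on the same carbon, C2, next to the ketene unit: `CCC[C:2](=[C:6]=[O:3])[C:10](C)=[O:1].C[CH:5]=[O:9]>>CCC[C:2]1=[C:10](C)[O:1][C@H:5](C)[O:9][C:6]1=[O:3]`. The step drawn here, read from left to right, is a [4+2] cycloaddition of an alpha-oxoketene with a carbonyl compound to a 1,3-dioxin-4-one. The alpha-oxoketene `CCC[C:2](=[C:6]=[O:3])[C:10](C)=[O:1]` has C2 doubly bonded to the ketene carbon C6, which carries the terminal oxygen O3, and singly bonded to the acetyl carbon C10, which carries a methyl group and the carbonyl oxygen O1. The other molecule, `C[CH:5]=[O:9]`, is acetaldehyde, whose carbonyl carbon C5 bears a hydrogen and a methyl group and is doubly bonded to O9. Two bonds form: O1-C5 joins the acetyl oxygen to the aldehyde carbon, and C6-O9 joins the ketene carbon to the aldehyde oxygen. C10-C2 rises to a double bond. O1-C10 drops to a single bond, C2-C6 drops to a single bond and C5-O9 drops to a single bond. The product `CCC[C:2]1=[C:10](C)[O:1][C@H:5](C)[O:9][C:6]1=[O:3]` contains a six-membered ring of the atoms C2, C10, O1, C5, O9 and C6, and C5, bonded there to both ring oxygens, is a stereocentre drawn in one configuration. No structure was relaxed in a solvent model: each such model acts on the gas-phase geometries as they are; barriers are heights above the separated molecules; all barriers rest on electronic energies from B3LYP-D3(BJ)/def2-SVP. For this step the calculation gives a barrier of 3.5 kcal/mol in the gas phase and of 6.4 kcal/mol in a conductor-like polarizable continuum model of acetonitrile; that makes a shift of +2.9 kcal/mol. Among the steps counted for the class, 86 in all, the median of the shifts is +2.6 kcal/mol, and +1.2 kcal/mol to +3.4 kcal/mol is the span of eight in ten; this step, itself counted, lies within that span. For a further step that belongs to this class, the estimate of the barrier in the conductor-like model of acetonitrile is the value in the gas phase plus 2.6 kcal/mol, plus or minus 1.4 kcal/mol, the span's greatest distance from the median; the margin takes up the spread of the shift: how near a continuum model comes to a real solvent is another matter; at 1.4 kcal/mol the margin is over half of the median's 2.6 kcal/mol: the rule says which way the barrier shifts rather than how far. On the present step 3.5 kcal/mol plus 2.6 kcal/mol comes out at 6.1 kcal/mol, while the conductor-like model of acetonitrile gives 6.4 kcal/mol, so that 0.3 kcal/mol lies between the two, inside the margin; the barrier in the gas phase, left as it is, lies 2.9 kcal/mol from the value computed in the conductor-like model of acetonitrile.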